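A: The forecaster could see the structures and the bonds that change, and no number of the calculation. The step as drawn is `C(Cc1c[n:7]c2n(ncc2c1)CC)CO.[CH2:4]([Cl:3])C(NC)=O>>c12n(CC)ncc1cc(c[n+:7]2[CH2:4]C(=O)NC)CCCO.[Cl-:3]`.

B: What kind of step is that?

A: What happens here is a halide displacement at carbon by the ring nitrogen of a pyridine-type heteroarene.

B: What barrier did the forecaster reason toward?

A: The forecaster reasoned that N7 would attack C4 from the back while chloride leaves. It reasoned that two neutral partners give a cation and a chloride anion, and that this separation of charge would push the barrier up.

B: Was anything expected to help?

A: The forecaster expected some relief from the attraction between the separating charges. The forecaster argued that the adjacent carbonyl should bring the barrier below that of a simple alkyl chloride. It thought the amide nitrogen-hydrogen could lean toward the departing chloride.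

B: And what was expected to work against the attack?

A: The forecaster judged that the ring-fusion carbon next to N7 and the nearby ethyl group would make the approach somewhat harder. It thought the fused ring should keep N7 reasonably nucleophilic.

B: What about the two lengths?

A: The forecaster reasoned that chloride must leave a good deal before the charge separation pays off. It expected a stretched C4-Cl3 bond at the transition state and an N7-C4 bond moderately longer than its final length. It thought the carbonyl should keep this a little less extreme.

B: Now the calculation. What stands behind its numbers?

A: Behind the structures and energies stands OrbMol v2, a neural network potential. Gas-phase free energy (298 K, 1 atm, low modes treated after Grimme) is meant, counted from the complex of the two partners, except where stated.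

B: What is the barrier?

A: The calculation arrives at a 39.4 kcal/mol barrier. The blind guess of 26.0 kcal/mol for the barrier turned out 13.4 kcal/mol too low. The barrier is that of a single initial conformer.

B: Then the geometry around C4.

A: GFN2-xTB supplied both the charges and the Wiberg bond orders. The optimised structure has N7-C4-Cl3 at 173° at the saddle point. Its two changing bonds carry an N7-C4 bond order of 0.41 in the transition structure and a C4-Cl3 bond order of 0.45.

B: What are the lengths, beginning with N7-C4?

A: The computed geometries have N7-C4 at 1.48 Å at the end of the path, beside N7-C4 measuring 1.94 Å in the transition structure. The forecast of 2.00 Å for N7-C4 was 0.06 Å too long.

B: And C4-Cl3?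

A: Here the computation gives C4-Cl3 of length 1.79 Å in the path's first minimum, beside C4-Cl3 measuring 2.36 Å at the saddle point. The forecast of 2.35 Å for C4-Cl3 came out 0.01 Å too short. The potential stands in for ωB97M-V with def2-TZVPD.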